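A: In `C[C-:3]([CH:2]=[CH2:5])[N+:7](C1CC1)=[CH2:6]>>C[C:3]1=[CH:2][CH2:5][CH2:6][N:7]1C1CC1` the bond to be made is C6-C5, and no bond is drawn as breaking. C2-C5 drops to a single bond, N7-C6 drops to a single bond, and C3-C2 rises to a double bond.

B: What do the atoms look like on each side?

A: In the reactant, C3 carries the methyl group and the formal minus charge, while N7 carries the cyclopropyl group and the formal plus charge. C6 is a methylene end doubly bonded to N7, and C5 is a methylene end doubly bonded to C2. The product `C[C:3]1=[CH:2][CH2:5][CH2:6][N:7]1C1CC1` has a five-membered ring of N7, C3, C2, C5 and C6, and it carries no formal charges.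

A: The step drawn here, read from left to right, is a 1,5-electrocyclisation of a C-vinyl azomethine ylide.

B: Where do the geometries come from?

A: The saddle point and the minima on both sides were optimised at B3LYP-D3(BJ)/def2-SVP in gas phase. Every other level is a single point on those geometries.

B: How high is the barrier at that level, and what do the single points give? How far does each stand from the geometry's own level?

A: Here the level is B3LYP-D3(BJ)/def2-SVP in the gas phase, energies are told in electronic energy and a barrier is measured from the reactant at its lowest located minimum, save where something else is named. In the calculation, with the saddle point and the minima on both sides kept as optimised at B3LYP-D3(BJ)/def2-SVP, the barrier in electronic energy above the reactant at its lowest located minimum in the gas phase comes to 11.4 kcal/mol at B3LYP-D3(BJ)/def2-SVP, 11.7 kcal/mol at B3LYP/def2-SVP, 10.7 kcal/mol at B3LYP-D3(BJ)/6-31G(d), 12.0 kcal/mol at B3LYP-D3(BJ)/def2-TZVP, 11.8 kcal/mol at M06-2X/def2-TZVP and 10.6 kcal/mol at ωB97X-D/def2-TZVP.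

B: What is the reaction energy at each level?

A: The calculation gives a reaction energy of -40.7 kcal/mol at B3LYP-D3(BJ)/def2-SVP in the gas phase, in electronic energy, between the reactant and the product, each at its lowest located minimum. Next comes a reaction energy of -41.0 kcal/mol at B3LYP/def2-SVP//B3LYP-D3(BJ)/def2-SVP in the gas phase, in electronic energy, between the reactant and the product, each at its lowest located minimum. Then comes a reaction energy of -42.9 kcal/mol at B3LYP-D3(BJ)/6-31G(d)//B3LYP-D3(BJ)/def2-SVP in the gas phase, in electronic energy, between the reactant and the product, each at its lowest located minimum. The third single point has a reaction energy of -38.2 kcal/mol at B3LYP-D3(BJ)/def2-TZVP//B3LYP-D3(BJ)/def2-SVP in the gas phase, in electronic energy, between the reactant and the product, each at its lowest located minimum. The fourth has a reaction energy of -44.5 kcal/mol at M06-2X/def2-TZVP//B3LYP-D3(BJ)/def2-SVP in the gas phase, in electronic energy, between the reactant and the product, each at its lowest located minimum. The fifth has a reaction energy of -47.4 kcal/mol at ωB97X-D/def2-TZVP//B3LYP-D3(BJ)/def2-SVP in the gas phase, in electronic energy, between the reactant and the product, each at its lowest located minimum.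

B: Back to the barrier. Measured against the geometry's own level, how far off is each single point?

A: Taking them in the order used so far, with B3LYP-D3(BJ)/def2-SVP as the reference, B3LYP/def2-SVP//B3LYP-D3(BJ)/def2-SVP moves the barrier, counted from the reactant at its lowest located minimum, by no more than 0.3 kcal/mol, in electronic energy in the gas phase: the two values count as about the same. Next, with B3LYP-D3(BJ)/def2-SVP as the reference, B3LYP-D3(BJ)/6-31G(d)//B3LYP-D3(BJ)/def2-SVP moves the barrier, counted from the reactant at its lowest located minimum, by no more than 0.7 kcal/mol, in electronic energy in the gas phase: the two values count as about the same.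

B: And the remaining three?

A: With B3LYP-D3(BJ)/def2-SVP as the reference, B3LYP-D3(BJ)/def2-TZVP//B3LYP-D3(BJ)/def2-SVP moves the barrier, counted from the reactant at its lowest located minimum, by no more than 0.6 kcal/mol, in electronic energy in the gas phase: the two values count as about the same. Then, with B3LYP-D3(BJ)/def2-SVP as the reference, M06-2X/def2-TZVP//B3LYP-D3(BJ)/def2-SVP moves the barrier, counted from the reactant at its lowest located minimum, by no more than 0.4 kcal/mol, in electronic energy in the gas phase: the two values count as about the same. Finally, with B3LYP-D3(BJ)/def2-SVP as the reference, ωB97X-D/def2-TZVP//B3LYP-D3(BJ)/def2-SVP moves the barrier, counted from the reactant at its lowest located minimum, by no more than 0.8 kcal/mol, in electronic energy in the gas phase: the two values count as about the same.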